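In `O=[C:3]1[CH:1]=[C:5](c2cccc(F)c2)[CH2:6]1` the ring holds a carbonyl group at C3, a single hydrogen on C1, a fluorophenyl group on C5 and a methylene group at C6, with a ring double bond between C1 and C5. The carbonyl carbon and the methylene carbon are neighbours in the ring, and the aryl-bearing carbon stands next to that methylene carbon. The step as drawn is `O=[C:3]1[CH:1]=[C:5](c2cccc(F)c2)[CH2:6]1>>O=[C:3]=[CH:1][C:5](c1cccc(F)c1)=[CH2:6]`. C3-C6 breaks, C3-C1 rises to a double bond, C5-C6 rises to a double bond, and C1-C5 drops to a single bond. The step drawn here, read from left to right, is an electrocyclic ring opening of a cyclobutenone to a vinylketene. The saddle point and the minima on both sides were optimised at B3LYP-D3(BJ)/def2-SVP, and each further level is a single point on those structures. How high is the barrier of this step, where does `C=C(C=C=O)c1cccc(F)c1` lie against the reactant, and by how much does each number differ from level to level? The setting, unless another is named: electronic energy, B3LYP-D3(BJ)/def2-SVP, the gas phase; a barrier is measured from the reactant at its lowest located minimum. The calculation gives a barrier of 25.2 kcal/mol in electronic energy above the reactant at its lowest located minimum at B3LYP-D3(BJ)/def2-SVP in the gas phase, with a 0.1 kcal/mol reaction energy in electronic energy between the reactant and the product, each at its lowest located minimum at B3LYP-D3(BJ)/def2-SVP in the gas phase. A change of basis set comes first. This single point yields a barrier of 25.7 kcal/mol in electronic energy above the reactant at its lowest located minimum at B3LYP-D3(BJ)/6-31G(d)//B3LYP-D3(BJ)/def2-SVP in the gas phase, with a 1.7 kcal/mol reaction energy in electronic energy between the reactant and the product, each at its lowest located minimum at B3LYP-D3(BJ)/6-31G(d)//B3LYP-D3(BJ)/def2-SVP in the gas phase. Going from B3LYP-D3(BJ)/def2-SVP to B3LYP-D3(BJ)/6-31G(d)//B3LYP-D3(BJ)/def2-SVP, in electronic energy in the gas phase, moves the barrier, counted from the reactant at its lowest located minimum, by 0.5 kcal/mol, which counts as about the same. The next level keeps the basis set of the geometry's own level and takes another functional. Here the step has a barrier of 28.1 kcal/mol in electronic energy above the reactant at its lowest located minimum at PBE0-D3(BJ)/def2-SVP//B3LYP-D3(BJ)/def2-SVP in the gas phase, beside a 4.8 kcal/mol reaction energy in electronic energy between the reactant and the product, each at its lowest located minimum at PBE0-D3(BJ)/def2-SVP//B3LYP-D3(BJ)/def2-SVP in the gas phase. Going from B3LYP-D3(BJ)/def2-SVP to PBE0-D3(BJ)/def2-SVP//B3LYP-D3(BJ)/def2-SVP, in electronic energy in the gas phase, raises the barrier, counted from the reactant at its lowest located minimum, by 2.9 kcal/mol. What happens when that functional is paired with another basis set? The answer is a barrier of 26.9 kcal/mol in electronic energy above the reactant at its lowest located minimum at PBE0-D3(BJ)/def2-TZVP//B3LYP-D3(BJ)/def2-SVP in the gas phase, beside a 3.1 kcal/mol reaction energy in electronic energy between the reactant and the product, each at its lowest located minimum at PBE0-D3(BJ)/def2-TZVP//B3LYP-D3(BJ)/def2-SVP in the gas phase. Going from B3LYP-D3(BJ)/def2-SVP to PBE0-D3(BJ)/def2-TZVP//B3LYP-D3(BJ)/def2-SVP, in electronic energy in the gas phase, raises the barrier, counted from the reactant at its lowest located minimum, by 1.7 kcal/mol. Two further functionals share that basis set. The first returns a barrier of 27.3 kcal/mol in electronic energy above the reactant at its lowest located minimum at M06-2X/def2-TZVP//B3LYP-D3(BJ)/def2-SVP in the gas phase, with a -0.8 kcal/mol reaction energy in electronic energy between the reactant and the product, each at its lowest located minimum at M06-2X/def2-TZVP//B3LYP-D3(BJ)/def2-SVP in the gas phase. Going from B3LYP-D3(BJ)/def2-SVP to M06-2X/def2-TZVP//B3LYP-D3(BJ)/def2-SVP, in electronic energy in the gas phase, raises the barrier, counted from the reactant at its lowest located minimum, by 2.1 kcal/mol. The second returns a barrier of 27.7 kcal/mol in electronic energy above the reactant at its lowest located minimum at ωB97M-V/def2-TZVP//B3LYP-D3(BJ)/def2-SVP in the gas phase, with a 1.0 kcal/mol reaction energy in electronic energy between the reactant and the product, each at its lowest located minimum at ωB97M-V/def2-TZVP//B3LYP-D3(BJ)/def2-SVP in the gas phase. Going from B3LYP-D3(BJ)/def2-SVP to ωB97M-V/def2-TZVP//B3LYP-D3(BJ)/def2-SVP, in electronic energy in the gas phase, raises the barrier, counted from the reactant at its lowest located minimum, by 2.5 kcal/mol.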